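In `O=c1o[cH:4][cH:9][cH:5][cH:1]1.CC(=O)/[CH:8]=[CH:7]/Cl>>CC(=O)[C@@H:8]1[C@@H:4]2OC(=O)[C@@H:1]([CH:5]=[CH:9]2)[C@H:7]1Cl`, two bonds have to be made, C1-C7 and C4-C8. Nothing has to be broken outright. C7-C8 drops to a single bond, C1-C5 and C9-C4 drop to single bonds as well, and C5-C9 rises to a double bond. C4 is bonded to the ring oxygen and C1 to the carbonyl carbon. On the alkene, C7 carries the chlorine and C8 the acetyl group. So C1, C5, C9, C4, C8 and C7 close a six-membered ring, with the oxygen and the carbonyl carbon left as a bridge between C4 and C1.

The step drawn here, read from left to right, is a Diels-Alder reaction of a 2-pyrone with an alkene.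

The saddle point and the minima on both sides were optimised at B3LYP-D3(BJ)/def2-SVP, in the gas phase, and every other level named below is a single point on those geometries. In the transition state found there, a carbonyl group is turned s-trans to the reacting double bond beside it. A synthetic chemist handed one barrier wants to know what stands behind it. What does the dispersion term do to the number? What does a second basis set do? What happens with other functionals, each with its own basis set? And how high is the barrier at each level?

The setting, unless another is named: electronic energy, B3LYP-D3(BJ)/def2-SVP, the gas phase; a barrier is measured from the separated molecules.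

The dispersion term is the plain place to start: at B3LYP-D3(BJ)/def2-SVP, in electronic energy, the D3(BJ) dispersion term lowers the barrier, counted from the separated molecules, by 12.6 kcal/mol. Turning to a second basis set, set against B3LYP-D3(BJ)/def2-SVP, B3LYP-D3(BJ)/def2-TZVP//B3LYP-D3(BJ)/def2-SVP raises the barrier, counted from the separated molecules, by 4.0 kcal/mol, both in electronic energy in the gas phase. With another functional and its own basis set, set against B3LYP-D3(BJ)/def2-SVP, M06-2X/6-31G(d)//B3LYP-D3(BJ)/def2-SVP moves the barrier, counted from the separated molecules, by 0.4 kcal/mol, which counts as about the same, both in electronic energy in the gas phase. The remaining level is a further functional with a further basis set, and here, set against B3LYP-D3(BJ)/def2-SVP, PBE0-D3(BJ)/def2-TZVP//B3LYP-D3(BJ)/def2-SVP moves the barrier, counted from the separated molecules, by 0.3 kcal/mol, which counts as about the same, both in electronic energy in the gas phase.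

As for the barriers themselves, the barrier in electronic energy above the separated molecules in the gas phase, always with the saddle point and the minima on both sides as optimised at B3LYP-D3(BJ)/def2-SVP, comes to 16.3 kcal/mol at B3LYP-D3(BJ)/def2-SVP, 28.9 kcal/mol at B3LYP/def2-SVP, 20.3 kcal/mol at B3LYP-D3(BJ)/def2-TZVP, 16.7 kcal/mol at M06-2X/6-31G(d) and 16.6 kcal/mol at PBE0-D3(BJ)/def2-TZVP.

Now the reaction energies. The step as drawn carries a reaction energy of -23.5 kcal/mol at B3LYP-D3(BJ)/def2-SVP in the gas phase, in electronic energy, between the separate, relaxed molecules of the two sides. Next to it stands a reaction energy of -12.8 kcal/mol at B3LYP/def2-SVP//B3LYP-D3(BJ)/def2-SVP in the gas phase, in electronic energy, between the separate, relaxed molecules of the two sides. The second basis set brings a reaction energy of -16.6 kcal/mol at B3LYP-D3(BJ)/def2-TZVP//B3LYP-D3(BJ)/def2-SVP in the gas phase, in electronic energy, between the separate, relaxed molecules of the two sides. The other two functionals complete the list, with a reaction energy of -30.3 kcal/mol at M06-2X/6-31G(d)//B3LYP-D3(BJ)/def2-SVP in the gas phase, in electronic energy, between the separate, relaxed molecules of the two sides and a reaction energy of -27.6 kcal/mol at PBE0-D3(BJ)/def2-TZVP//B3LYP-D3(BJ)/def2-SVP in the gas phase, in electronic energy, between the separate, relaxed molecules of the two sides.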